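Look first at what sits on the reacting atoms as drawn. The diene is `COC/[CH:3]=[CH:4]/[CH:7]=[CH2:5]`. Its terminus C3 carries a methoxymethyl group, and its other terminus C5 is a bare methylene end. The dienophile is `N#C[C:2](C#N)=[CH2:1]`. Its carbon C2 carries two cyano groups, and C1 is a bare methylene end.

What can you make from these two? Two bonds form on either path, and a six-membered ring closes. The open question is which end meets which. On the ortho path, `COC/[CH:3]=[CH:4]/[CH:7]=[CH2:5].N#C[C:2](C#N)=[CH2:1]>>COC[C@@H:3]1[CH:4]=[CH:7][CH2:5][CH2:1][C:2]1(C#N)C#N`, C5-C1 and C3-C2 are the new bonds. You end at `COC[C@@H]1C=CCCC1(C#N)C#N`, where the two cyano groups sit on the ring carbon beside the one with the methoxymethyl group. On the meta path, `COC/[CH:3]=[CH:4]/[CH:7]=[CH2:5].N#C[C:2](C#N)=[CH2:1]>>COC[C@H:3]1[CH:4]=[CH:7][CH2:5][C:2](C#N)(C#N)[CH2:1]1`, C5-C2 and C3-C1 are the new bonds. You end at `COC[C@H:3]1[CH:4]=[CH:7][CH2:5][C:2](C#N)(C#N)[CH2:1]1`, where C1 stands between C3 and the carbon with the cyano groups. In both drawings C4-C7 rises to a double bond, while C5-C7, C4-C3 and C1-C2 each drop to a single bond.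

Which pairing should you bet on from the structures alone? The forecaster reasoned that the two cyano groups would make C1 the electrophilic end of the dienophile. It reasoned that the methoxymethyl group would be a weak donor on C3 and would raise electron density at C5. The forecaster expected that C5 would pair with C1 as the leading bond on the ortho path. It expected that the meta path would force the leading bond onto C2, the less electrophilic dicyano carbon. The forecaster expected that the ortho path would have the lower barrier, and it judged that a weak donor would keep the gap limited.

Energies are given in electronic energy at ωB97M-V/def2-TZVP//B3LYP-D3(BJ)/def2-SVP in the gas phase and a barrier is counted from the separated molecules, unless something else is named. The blind forecast that the ortho path would have the lower barrier holds: the barrier in electronic energy above the separated molecules at ωB97M-V/def2-TZVP//B3LYP-D3(BJ)/def2-SVP in the gas phase on the meta path, 12.8 kcal/mol, is higher than that on the ortho path, 10.9 kcal/mol. On the size of the gap, the blind forecast of 1.5 kcal/mol for the gap by which the ortho path would lie below the other, both barriers taken in electronic energy above the separated molecules at ωB97M-V/def2-TZVP//B3LYP-D3(BJ)/def2-SVP in the gas phase, came out 0.4 kcal/mol too small, which counts as a hit.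

Now follow each path to its saddle point, where the reacting atoms form a ring of six atoms on both. One convention for what comes next: charges are IAO charges and bond orders are Wiberg bond orders in the IAO basis, at B3LYP-D3(BJ)/def2-SVP. How far has each new bond come? On the ortho path the optimised structure has C5-C1 at 2.00 Å and C3-C2 at 2.83 Å at the ortho transition state. At the ortho transition state, C3-C2 is less advanced than C5-C1. Turn to the meta path, and the saddle point there shows C5-C2 at 2.58 Å and C3-C1 at 2.02 Å at the meta transition state. At the meta transition state, C5-C2 is less advanced than C3-C1. The forecast that the meta path would force the leading bond onto C2 does not hold. Where do the two saddle points stand along their paths? The transition state is early in both paths.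

Now the verdict on the pair. The ortho path is favoured over the meta path, of the paths computed. Stated as one gap, the barrier in electronic energy above the separated molecules at ωB97M-V/def2-TZVP//B3LYP-D3(BJ)/def2-SVP in the gas phase of the ortho path lies 1.9 kcal/mol below that of the meta path.

What differs at the saddle points themselves? Start with the charges. The charge on C5 at the ortho transition state, -0.26 e, is more negative than that at the meta transition state, -0.22 e. At C3 the calculation has C3 with a charge of -0.07 e at the ortho transition state and C3 with a charge of -0.09 e at the meta transition state.

And what about the two products? The reaction energy in electronic energy between the separate, relaxed molecules of the two sides at ωB97M-V/def2-TZVP//B3LYP-D3(BJ)/def2-SVP in the gas phase on the meta path, -48.1 kcal/mol, and that on the ortho path, -48.0 kcal/mol, are about the same.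

How do the barriers look at the level used for the geometries? The barrier in electronic energy above the separated molecules at B3LYP-D3(BJ)/def2-SVP in the gas phase on the ortho path, 2.5 kcal/mol, is lower than that on the meta path, 6.2 kcal/mol.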